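Which bonds change in `O=[N+]([O-])c1cccc([C:1](=[O:9])[N-:2][N+:7]#[C:6]c2ccccc2)c1>>O=[N+]([O-])c1cccc(-[c:1]2[o:9][c:6](-c3ccccc3)[n:7][n:2]2)c1`, and how high is the barrier?

As drawn, from left to right, this step is a ring closure of an N-acyl nitrile imine to a 1,3,4-oxadiazole.

One bond has to be made, C6-O9, and no bond has to be broken outright; the other three changes are changes of order, at N2-C1, C6-N7 and C1-O9. To see where they come from, take the reactant atom by atom. C1 is a carbonyl carbon: it carries O9 by a double bond, N2 by a single bond, and a benzene ring with a nitro group meta to C1. N2 bears a formal negative charge and has no hydrogen. It is bonded to N7, which bears a formal positive charge. N7 is joined by a triple bond to C6, and C6 carries an unsubstituted phenyl ring. So O9, C1, N2, N7 and C6 make a chain of five atoms, with O9 at one end and C6 at the other. Joining those two ends closes the chain on itself.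

As drawn, C1-O9 drops to a single bond, N2-C1 rises to a double bond, and C6-N7 drops from a triple to a double bond. The single bond between the two nitrogens stays in place, and the nitro group and both aromatic substituents stay intact. The product holds a new five-membered ring with one oxygen and two adjacent nitrogens. In it, C1 bears the nitrophenyl ring, C6 bears the phenyl ring, and the formal charges on N2 and N7 are gone.

The geometries come from B3LYP-D3(BJ)/def2-SVP; the barriers, electronic energies in the gas phase, count from the reactant at its lowest located minimum. -3.4 kcal/mol: by so much this step's barrier moves from M06-2X/def2-TZVP, 9.1 kcal/mol, to ωB97M-V/def2-TZVP, 5.7 kcal/mol. Among the 44 steps of its class computed alike the median move is -3.3 kcal/mol; between -3.6 kcal/mol and -3.2 kcal/mol lie eight of ten: this step lies inside that span. A next step of this class computed alike: its barrier at M06-2X/def2-TZVP plus the class's median, give or take 0.3 kcal/mol, is what to expect at ωB97M-V/def2-TZVP: it held in eight of ten or more of these steps. Tried on this step: 5.8 kcal/mol expected, 5.7 kcal/mol found at ωB97M-V/def2-TZVP: off by 0.1 kcal/mol, inside the allowance.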